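Which bonds change in `CC[C:3](/[CH:9]=[N:7]/c1ccc(F)cc1)=[N+:4]=[N-:1]>>CC[c:3]1[cH:9][n:7](-c2ccc(F)cc2)[n:1][n:4]1`, and what barrier does this step have?

As drawn, from left to right, this step is a ring closure of an alpha-diazoimine to a 1,2,3-triazole.

One bond has to be made, N7-N1, and none has to be broken. That new bond joins the two ends of a chain of five atoms. C3 is the diazo carbon: it bears the ethyl group and C9, and the diazo unit runs on from it through N4, formally positive, to N1, formally negative. C9 is a carbon with one hydrogen, double-bonded to the imine nitrogen N7, and N7 bears a fluorophenyl ring with the fluorine para to N7. Within the chain, N7-C9 and C3-N4 drop to single bonds and C9-C3 rises to a double bond. The product has a new five-membered ring of C3, C9, N7, N1 and N4, and it carries no formal charges. N7 now bears C9, N1 and the fluorophenyl ring, and N1 bears N4 and N7.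

In this class one molecule passes through the saddle point; its barriers here are measured from the minimum at the reactant end of the path, at B3LYP-D3(BJ)/def2-SVP, gas phase, on that level's own geometries and harmonic frequencies. The energy that vibrations keep at absolute zero, the zero-point energy, differs between starting point and saddle point: that difference is added to the electronic barrier. The correction of -0.3 kcal/mol carries this step's electronic barrier, 7.0 kcal/mol, to the barrier with zero-point energy, 6.7 kcal/mol. Four in five corrections among 39 counted steps of this class fall between -0.3 kcal/mol and -0.1 kcal/mol; the median is -0.2 kcal/mol; the step told here lies at the lower end of that range. Expect a further step's barrier with zero-point energy to be its electronic barrier less 0.2 kcal/mol, with a margin of 0.1 kcal/mol, as in at least four of five counted steps of the class. The rule's answer for this step is 6.8 kcal/mol, the calculated barrier 6.7 kcal/mol; they part by 0.1 kcal/mol: inside the margin.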